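I start with the drawing: `CN(C)C(=O)[C@H:9]([C:4]#[CH:1])[O:3][S:5]C>>CN(C)C(=O)[CH:9]=[C:4]=[CH:1][S@@:5](C)=[O:3]`. C9 carries three things I care about: the dimethylamide group, the alkyne through C4, and O3. O3 is bonded to S5, and S5 also bears a methyl group. C1 is the alkyne's end, with one hydrogen on it.

Now I compare the two sides. C1-S5 forms. C9-O3 breaks. C4-C9 rises to a double bond, and O3-S5 rises to a double bond too. C1-C4 is drawn triple on the left and double on the right. The step drawn here, read from left to right, is a [2,3]-sigmatropic rearrangement of a propargylic sulfenate to an allenyl sulfoxide. At the saddle point the reacting atoms form a ring of five atoms.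

The saddle point and the minima on both sides were optimised at B3LYP-D3(BJ)/def2-SVP. Every other level here is a single point on those geometries. So I have two questions. How high is the barrier? How far does that number differ from level to level?

I fix the convention: unless something else is named, barriers are counted from the reactant at its lowest located minimum and given in electronic energy, in the gas phase, at B3LYP-D3(BJ)/def2-SVP. The calculation gives a 21.1 kcal/mol barrier at B3LYP-D3(BJ)/def2-SVP in the gas phase, in electronic energy, above the reactant at its lowest located minimum. The two ends are separated by a reaction energy of 1.2 kcal/mol at B3LYP-D3(BJ)/def2-SVP in the gas phase, in electronic energy, between the reactant and the product, each at its lowest located minimum.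

Next I take the dispersion term away. That leaves a 21.4 kcal/mol barrier at B3LYP/def2-SVP//B3LYP-D3(BJ)/def2-SVP in the gas phase, in electronic energy, above the reactant at its lowest located minimum. The two ends now stand at a reaction energy of 1.2 kcal/mol at B3LYP/def2-SVP//B3LYP-D3(BJ)/def2-SVP in the gas phase, in electronic energy, between the reactant and the product, each at its lowest located minimum. At B3LYP-D3(BJ)/def2-SVP, in electronic energy, the D3(BJ) dispersion term moves the barrier, counted from the reactant at its lowest located minimum, by 0.3 kcal/mol: the two values count as about the same.

I turn to the next level, and on the same geometries I get a 29.7 kcal/mol barrier at M06-2X/6-31G(d)//B3LYP-D3(BJ)/def2-SVP in the gas phase, in electronic energy, above the reactant at its lowest located minimum. For the two ends I get a reaction energy of 5.0 kcal/mol at M06-2X/6-31G(d)//B3LYP-D3(BJ)/def2-SVP in the gas phase, in electronic energy, between the reactant and the product, each at its lowest located minimum. Going from B3LYP-D3(BJ)/def2-SVP to M06-2X/6-31G(d)//B3LYP-D3(BJ)/def2-SVP, in electronic energy in the gas phase, raises the barrier, counted from the reactant at its lowest located minimum, by 8.6 kcal/mol.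

Now I change the basis set, and here the step has a 26.3 kcal/mol barrier at M06-2X/def2-TZVP//B3LYP-D3(BJ)/def2-SVP in the gas phase, in electronic energy, above the reactant at its lowest located minimum. Its two ends give a reaction energy of -4.0 kcal/mol at M06-2X/def2-TZVP//B3LYP-D3(BJ)/def2-SVP in the gas phase, in electronic energy, between the reactant and the product, each at its lowest located minimum. Going from B3LYP-D3(BJ)/def2-SVP to M06-2X/def2-TZVP//B3LYP-D3(BJ)/def2-SVP, in electronic energy in the gas phase, raises the barrier, counted from the reactant at its lowest located minimum, by 5.2 kcal/mol.

I keep that basis set for the last level, and I arrive at a 24.9 kcal/mol barrier at ωB97M-V/def2-TZVP//B3LYP-D3(BJ)/def2-SVP in the gas phase, in electronic energy, above the reactant at its lowest located minimum. The ends come out with a reaction energy of -6.2 kcal/mol at ωB97M-V/def2-TZVP//B3LYP-D3(BJ)/def2-SVP in the gas phase, in electronic energy, between the reactant and the product, each at its lowest located minimum. Going from B3LYP-D3(BJ)/def2-SVP to ωB97M-V/def2-TZVP//B3LYP-D3(BJ)/def2-SVP, in electronic energy in the gas phase, raises the barrier, counted from the reactant at its lowest located minimum, by 3.8 kcal/mol.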